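`C=[C:4](C)[NH:1][C:9](C)=[O:7]`

On the drawing, N1 carries one hydrogen and stands between C4, which bears a methyl group and a methylene end, and C9, which bears a methyl group and the carbonyl oxygen O7: `C=[C:4](C)[NH:1][C:9](C)=[O:7]>>[H]/[N:1]=[C:9](\C)[O:7][C:4](=C)C`. In this step, as in every member of its class, a carbon-oxygen bond forms, a carbon-nitrogen bond breaks, a carbon-nitrogen single bond becomes a double bond and a carbon-oxygen double bond becomes a single bond; the members are steps that start from one molecule, all from two public data sets and recomputed here. The class takes in which changing bonds share an atom and leaves out all else in a structure; in size the members go up to 10 non-hydrogen atoms. The reactant is a secondary amide: C9 and O7 make up its carbonyl group, and its nitrogen N1 bears an isopropenyl group through C4. C4 is an alkene carbon, double-bonded to the methylene end and single-bonded to its methyl group. The molecule has no ring and carries no formal charge. Seven non-hydrogen atoms stand on each side of the arrow, so the step is an isomerisation of one molecule. The new bond C4-O7 joins the alkene carbon to the carbonyl oxygen. N1-C4 breaks, and the nitrogen loses its link to the isopropenyl group. N1-C9 rises to a double bond, and C9-O7 drops to a single bond. At the saddle point the reacting atoms N1, C4, O7 and C9 form a ring of four atoms. The product is an imidate: O7 now links C9 to the isopropenyl group, and N1 bears a hydrogen as its one substituent beside C9. One level throughout, B3LYP-D3(BJ)/def2-SVP, geometries and harmonic frequencies included; 298.15 K, an ideal gas at 1 atm; in this class one molecule passes through the saddle point; each barrier is taken from the minimum at the reactant end of the path. Three terms lead from the electronic barrier to the free energy of activation: zero-point energy, thermal enthalpy, and minus the temperature times the entropy, each as a change. This step's barrier is 66.7 kcal/mol in electronic energy and 65.4 kcal/mol in free energy: a correction of -1.3 kcal/mol. 111 steps of the class are counted: their median correction is -2.3 kcal/mol, and four of five run from -3.1 kcal/mol to -1.1 kcal/mol; this step's correction lies inside that range. Taking 2.3 kcal/mol off the electronic barrier of each of these steps gave the one in free energy to within 1.2 kcal/mol in at least four cases in five: the margin to keep. For this step the median correction gives 64.4 kcal/mol, the computed barrier 65.4 kcal/mol: a gap of 1.0 kcal/mol, inside the margin.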